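Let us put on the board what the forecaster could see, and what it could not. It had the two drawn molecules, the list of bonds that change, the level and the medium. It had no energy, no length and no bond order from the calculation. To fix the names, partner A is `[CH2:9]=[C:5](C)[C:4](=[CH2:6])F`, which bears C4, C5, C6 and C9, and partner B is `[O:8]=[CH:3]C1CC1`, which bears C3 and O8.

We read the drawing ourselves. In partner A the fluorine stands on C4 and the methyl group on C5, and the two methylene ends are C6 and C9. In partner B the carbonyl carbon C3 carries the cyclopropyl ring and is double-bonded to O8. Two bonds form: C6-C3 is a new bond, and C9-O8 is a new bond. That gives the six-membered ring of the product `C[C:5]1=[C:4](F)[CH2:6][C@@H:3](C2CC2)[O:8][CH2:9]1`, with one oxygen in it. Inside that ring C4-C5 rises to a double bond. C6-C4 drops to a single bond, C5-C9 drops to a single bond, and C3-O8 drops to a single bond. At the saddle point the reacting atoms form a ring of six atoms, and the arrangement is exo.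

Now the reasoning from the structures alone. The forecaster reasoned that C3 is the electrophilic end of the carbonyl group and that O8 is its nucleophilic end. It reasoned that the lone pairs of the fluorine on C4 feed density toward C6, and that the methyl group on C5 does likewise for C9. The forecaster concluded that the best pairing is that of C6 with C3, so the carbon-carbon contact should be the tighter of the two at the saddle point. The carbon-oxygen contact was expected to rest on a weaker interaction and to stay clearly longer. On the energy, the forecaster argued that an aldehyde without a Lewis acid is a sluggish partner, since the carbonyl pi bond is strong. It thought that the substituents on the diene would ease the climb somewhat. Weighing the two forming bonds, the forecaster judged that the transition state would be central.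

We turn to the geometry of the saddle point, and we take the carbon-carbon contact to begin with. The optimised structure has C6-C3 measuring 2.04 Å at the transition state. On that distance, the forecast of 2.05 Å for C6-C3 was 0.01 Å too long, which counts as a hit. The other contact comes out with C9-O8 measuring 2.02 Å. The forecast of 2.38 Å for C9-O8 was 0.36 Å too long. For scale, the finished ring has C6-C3 measuring 1.53 Å at the product end of the path and C9-O8 measuring 1.41 Å.

How far have the bonds come at that point? A word on the measure: bond orders are Wiberg bond orders in the IAO basis, at B3LYP-D3(BJ)/def2-SVP. In these terms C6-C3 has covered 49% of the way to its product bond order at the transition state, and C9-O8 has covered 37% of the way to its product bond order. We also note that on average the two forming bonds stand at 43% of their change in bond order. The same analysis assigns a synchronicity of 0.86 at the transition state, and the path runs in one stage. As to where the saddle point lies along the way, the blind forecast that the transition state would be central holds: the saddle point is central.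

What does it cost to get there? Before any energy goes on the board, the convention: the level is ωB97M-V/def2-TZVP//B3LYP-D3(BJ)/def2-SVP in the gas phase and the energies are given in electronic energy, unless something else is named; a barrier is counted from the separated molecules. The step as a whole has a reaction energy in electronic energy between the separate, relaxed molecules of the two sides at ωB97M-V/def2-TZVP//B3LYP-D3(BJ)/def2-SVP in the gas phase that comes to -25.0 kcal/mol. Splitting the climb into its parts, bending the fluorinated partner takes 27.1 kcal/mol of electronic energy to distort partner A into its transition-state shape at B3LYP-D3(BJ)/def2-SVP in the gas phase. The aldehyde takes 16.8 kcal/mol of electronic energy to distort partner B into its transition-state shape at B3LYP-D3(BJ)/def2-SVP in the gas phase. Against these stands an electronic interaction energy of -19.6 kcal/mol between the two distorted partners at the transition state at B3LYP-D3(BJ)/def2-SVP in the gas phase. On the geometry's own method we find a barrier in electronic energy above the separated molecules at B3LYP-D3(BJ)/def2-SVP in the gas phase that comes to 24.4 kcal/mol. The refined energies yield a barrier in electronic energy above the separated molecules at ωB97M-V/def2-TZVP//B3LYP-D3(BJ)/def2-SVP in the gas phase that comes to 29.3 kcal/mol. For this height, the blind forecast of 24.5 kcal/mol for the barrier in electronic energy above the separated molecules at ωB97M-V/def2-TZVP//B3LYP-D3(BJ)/def2-SVP in the gas phase was 4.8 kcal/mol too low.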